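Which bonds change in the reaction `FC(F)(F)c1cccc(/[CH:7]=[CH:3]/[CH2:8][B:5]2OCCO2)c1>>FC(F)(F)c1cccc([C@@H:7]([CH:3]=[CH2:8])[B:5]2OCCO2)c1`, and how does its barrier come out in two kinds of calculation, set beside the other steps of its class? C7 carries one hydrogen and a six-membered aromatic ring, and that ring holds a trifluoromethyl group meta to C7. C3 carries one hydrogen and is joined to C7 by the drawn double bond. The aromatic ring and C8 stand trans across that double bond. C8 is a methylene group with two hydrogens, placed between C3 and boron. B5 bears two oxygen atoms as well as C8. These oxygens belong to a five-membered ring of B5, both oxygens and two methylene carbons. B5 has three bonds and carries a neutral formal charge, and the whole reactant is a single neutral molecule. The step drawn here, read from left to right, is a 1,3-borotropic shift of an allylboron compound. The reacting atoms are B5, C8, C3 and C7. B5-C8 breaks. B5-C7 forms. C8-C3 rises to a double bond. C3-C7 drops to a single bond. The five-membered ring on boron, with its two boron-oxygen bonds, is the same on both sides of the arrow, as is the aromatic ring with its trifluoromethyl group. In the product, C7 is a drawn stereocentre bearing hydrogen, the aromatic ring, boron and C3, and C8 is the terminal methylene of a vinyl group. Counted from the reactant at its lowest located minimum: electronic energies, gas phase, geometries from B3LYP-D3(BJ)/def2-SVP throughout. This step's barrier reads 38.9 kcal/mol at M06-2X/def2-TZVP and 40.5 kcal/mol at ωB97M-V/def2-TZVP, a move by +1.6 kcal/mol. Eight of ten of the 47 steps of its class computed alike show a move between +1.2 kcal/mol and +1.7 kcal/mol, with a median of +1.5 kcal/mol: this step lies inside that span. For a next step of this class computed alike: add the class's median to the barrier at M06-2X/def2-TZVP and allow for 0.3 kcal/mol: so near the sum came to the barrier at ωB97M-V/def2-TZVP in eight of ten or more of these steps. On this step itself 38.9 kcal/mol with the median added gives 40.4 kcal/mol, 0.1 kcal/mol from the 40.5 kcal/mol at ωB97M-V/def2-TZVP: within that allowance.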